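The reaction as drawn is `CC(C)[C@:2]12[CH:1]=[CH:9][C@H:4]([CH2:7][CH2:6]1)[C:8](C#N)=[C:5]2C#N>>CC(C)[c:2]1[cH:1][cH:9][cH:4][c:8](C#N)[c:5]1C#N.[CH2:7]=[CH2:6]`. On the left, C2 is bonded to four carbons, one of them in an isopropyl group, while C4 carries a hydrogen. Next to these two bridgeheads, C5 and C8 each bear a cyano group and share a double bond. C1 and C9 share the other double bond, and C6 and C7 are methylene carbons that link C2 to C4.

Two bonds break, C2-C6 and C4-C7. C7-C6 rises to a double bond and leaves as ethylene. What remains is a benzene ring with an isopropyl group and two cyano groups. The step drawn here, read from left to right, is a retro-Diels-Alder loss of an alkene from a bicyclooctadiene to an arene.

What might one foresee from these drawings? The forecaster reasoned that the emerging benzene ring should ease the barrier. It argued that two sigma bonds must largely break in one event, which should keep the climb steep.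

The two breaking bonds should differ. The forecaster expected C2-C6 to lengthen ahead of C4-C7 because the more substituted C2 would carry developing radical or cationic character better than C4. The forecaster pictured one continuous motion with no intermediate, a single transition state in a single stage. Two bonds would have to stretch before the new ring gave anything back, so the transition state should sit at a central position on the path.

By bond order is meant the Wiberg bond order in the IAO basis. Unless something else is named, an energy here is an electronic energy at B3LYP-D3(BJ)/def2-SVP in the gas phase, and a barrier is counted from the minimum at the reactant end of the path. Take C2-C6 and C4-C7: at 2% of the stretch of the path in which the bonds change the electronic energy at B3LYP-D3(BJ)/def2-SVP in the gas phase is 6.6 kcal/mol above the minimum at the reactant end of the path, with C2-C6 at 1.75 Å (bond order 0.87), C4-C7 at 1.64 Å (0.91).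

Where does the transition state lie? The transition state comes at 44% of the stretch of the path in which the bonds change. The blind forecast that the transition state would be central holds: judged by how far the bond changes have come at the transition state, 51% on average (under 40% early, over 60% late), the transition state is central; the per cent of the stretch says where it lies on the way, which is another measure.

How high is the transition state? The calculation gives a barrier of 34.8 kcal/mol in electronic energy above the minimum at the reactant end of the path at ωB97M-V/def2-TZVP//B3LYP-D3(BJ)/def2-SVP in the gas phase. For the path itself it gives a barrier of 28.3 kcal/mol in electronic energy above the minimum at the reactant end of the path at B3LYP-D3(BJ)/def2-SVP in the gas phase. The blind forecast of 36.0 kcal/mol for the barrier in electronic energy above the minimum at the reactant end of the path at B3LYP-D3(BJ)/def2-SVP in the gas phase was 7.7 kcal/mol too high.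

Do C2-C6 and C4-C7 change together or one after the other? C2-C6 reaches half of its change at 42% of the stretch of the path in which the bonds change, and C4-C7 reaches half of its change at 45% of that stretch. At the transition state, C2-C6 and C4-C7 are about equally far along. On the sequence of the two bonds, the blind forecast that C2-C6 would change before C4-C7 along the path stays open: the calculation does not settle it.

What shape does the path take as a whole? The forecast that the path would run in one stage holds: along the path the bonds change in one stage.

Now C2-C6 and C4-C7 once more, beyond the saddle: at 76% of the stretch of the path in which the bonds change the electronic energy at B3LYP-D3(BJ)/def2-SVP in the gas phase is 18.4 kcal/mol above the minimum at the reactant end of the path, with C2-C6 at 2.44 Å (bond order 0.13), C4-C7 at 2.40 Å (0.14).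

The point at 76% of that stretch is not the path's end: its energy stands 22.7 kcal/mol above the minimum at the product end of the path. The step has a reaction energy in electronic energy between the minima at the two ends of the path at B3LYP-D3(BJ)/def2-SVP in the gas phase that comes to -4.3 kcal/mol.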